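`COC(=O)C[N:5]1CCCC1.N#C[CH2:8][Br:4]`

We have two molecules on the board, so let us read them slowly. On the left stands a tertiary amine: N5 has three carbon neighbours and no hydrogen. Two of those neighbours belong to the ring, and the third is a methylene carbon that leads straight to the methyl ester group. The ring itself has five members. On the right stands a small molecule built around C8, a methylene carbon that carries Br4 and the cyano group. So the ester group sits one carbon away from N5, and the cyano group sits directly on C8.

We write the step out in full: `COC(=O)C[N:5]1CCCC1.N#C[CH2:8][Br:4]>>COC(=O)C[N+:5]1([CH2:8]C#N)CCCC1.[Br-:4]`.

As drawn, from left to right, this step is a Menshutkin reaction (an amine with an alkyl halide).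

Reading across the arrow, N5-C8 forms and C8-Br4 breaks; those are the two bonds that change. On the right-hand side N5 has four carbon neighbours and a formal positive charge, and Br4 stands alone with a formal negative charge. The ester group, the cyano group and the ring come across the arrow as they went in.

To talk about these bonds we fix our terms: by bond order is meant the Wiberg bond order in the IAO basis, by charge the IAO charge. For the energies, unless something else is named, an energy here is an electronic energy at B3LYP-D3(BJ)/ma-def2-SVP (with p functions on hydrogen) in a conductor-like polarizable continuum model of acetonitrile, and a barrier is counted from the complex of the two partners; the geometries were optimised in that medium too.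

We walk the path from the reactant end with our eyes on N5, C8 and Br4. 25% into the stretch of the path in which the bonds change, the electronic energy at B3LYP-D3(BJ)/ma-def2-SVP (with p functions on hydrogen) in a conductor-like polarizable continuum model of acetonitrile stands at 7.4 kcal/mol above the complex of the two partners; N5-C8 is 2.36 Å long (bond order 0.18), C8-Br4 is 2.27 Å long (0.68).

We stay at C8 and ask: where does the transition state lie? The transition state comes at 41% of the stretch of the path in which the bonds change. How high is the climb to it? The calculation finds a 9.0 kcal/mol barrier in electronic energy above the complex of the two partners at B3LYP-D3(BJ)/ma-def2-SVP (with p functions on hydrogen) in a conductor-like polarizable continuum model of acetonitrile. Next to it stands a 15.9 kcal/mol barrier in electronic energy above the complex of the two partners at ωB97M-V/def2-TZVP//B3LYP-D3(BJ)/ma-def2-SVP (with p functions on hydrogen) in a conductor-like polarizable continuum model of acetonitrile.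

And how much of the change in the two bonds has happened there? The two forming and breaking bonds have made 39% of their change in bond order at the transition state, on average: by that measure (under 40% early, over 60% late) it is early; where it lies on the way, in per cent of the stretch, is another measure. Along the path the bonds change in one stage.

We turn once more to N5-C8 and C8-Br4. 74% into the stretch of the path in which the bonds change, the electronic energy at B3LYP-D3(BJ)/ma-def2-SVP (with p functions on hydrogen) in a conductor-like polarizable continuum model of acetonitrile stands at 0.5 kcal/mol below the complex of the two partners; N5-C8 is 1.86 Å long (bond order 0.67), C8-Br4 is 2.72 Å long (0.16).

The point at 74% of that stretch is not the path's end: its energy stands 20.1 kcal/mol above the minimum at the product end of the path. The calculation gives a reaction energy in electronic energy between the minima at the two ends of the path at B3LYP-D3(BJ)/ma-def2-SVP (with p functions on hydrogen) in a conductor-like polarizable continuum model of acetonitrile that comes to -20.6 kcal/mol.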